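Bonds to make and break, off the labels in `C/[N:1]=[N+:9](\C)[N-:3]C(=O)C(F)(F)F.C[C:4]([N+](=O)[O-])=[CH2:5]>>C[N:1]1[N:9](C)[N:3](C(=O)C(F)(F)F)[C@:4](C)([N+](=O)[O-])[CH2:5]1`: N1-C5 forms, N3-C4 forms, and nothing drawn breaks outright. As drawn, from left to right, this step is a 1,3-dipolar cycloaddition of an azimine to an alkene. The azimine is `C/[N:1]=[N+:9](\C)[N-:3]C(=O)C(F)(F)F`, a chain of three nitrogens. N1 carries a methyl group and is double-bonded to N9. N9 carries the other methyl group and the formal positive charge, and a single bond joins it to N3. N3 has the formal negative charge and a trifluoroacetyl group, attached through the carbonyl carbon. The alkene is `C[C:4]([N+](=O)[O-])=[CH2:5]`, with both substituents on one end: C4 bears a methyl group and the nitro group, and C5 is a bare methylene end. Worth writing down the pairing: the methylated end of the azimine meets the methylene end of the alkene, and the acylated end meets the substituted carbon. N1-N9 drops to a single bond, and C5-C4 drops to a single bond. The product is `C[N:1]1[N:9](C)[N:3](C(=O)C(F)(F)F)[C@:4](C)([N+](=O)[O-])[CH2:5]1`, a five-membered ring running N1, N9, N3, C4, C5 and back to N1, with three nitrogens in a row. The formal charges on N9 and N3 are gone from the drawing. C4 now has four different neighbours, N3, C5, the methyl carbon and the nitro nitrogen, and it is the one stereocentre drawn. The geometries are those optimised in the gas phase, and a solvent model enters by single-point energies on them; one level serves throughout, B3LYP-D3(BJ)/def2-SVP, and the energies are electronic; barriers are heights above the separated molecules. This step's barrier is 3.9 kcal/mol in a conductor-like polarizable continuum model of acetonitrile and 2.4 kcal/mol in the SMD (solvation model based on density) continuum model of acetonitrile; the shift with the change of model is -1.5 kcal/mol. In the class as counted, 224 steps, the median of the shifts is -0.7 kcal/mol, and -1.2 kcal/mol to -0.3 kcal/mol is the span of eight in ten; this step belongs to those counted and lies below that span. Where a further step of this class comes in, to get the barrier in the SMD model of acetonitrile, take 0.7 kcal/mol off the one in the conductor-like model of acetonitrile; the margin on that is 0.5 kcal/mol, the span's greatest distance from the median; the margin speaks of the shift alone and leaves open whether either model is right; with 0.5 kcal/mol of margin on 0.7 kcal/mol, eight cases of ten share the sign of the shift, while its size runs from -1.2 kcal/mol to -0.3 kcal/mol. Taking this step as the case, 3.9 kcal/mol less 0.7 kcal/mol is 3.2 kcal/mol, and the calculation in the SMD model of acetonitrile has 2.4 kcal/mol, a distance of 0.8 kcal/mol, outside the margin; without the 0.7 kcal/mol of the rule the gap is 1.5 kcal/mol. For steps of this kind the more reliable ωB97M-V/def2-TZVP puts the gas-phase barrier about 7 kcal/mol higher than B3LYP-D3(BJ)/def2-SVP does.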